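`C[CH:4]=[N+:1]=[N-:9].COC[CH:2]=[C:5](C)C`

Student: When someone quotes the barrier of this step, which number is meant, and how many numbers could it be?

Tutor: Start with the ring of five reacting atoms, C4, N1, N9, C2 and C5, and with the reaction as drawn, `C[CH:4]=[N+:1]=[N-:9].COC[CH:2]=[C:5](C)C>>COC[C@H:2]1[N:9]=[N:1][C@H:4](C)[C:5]1(C)C`. As drawn, from left to right, this step is a 1,3-dipolar cycloaddition of a diazo compound to an alkene. C4 carries a methyl group and belongs to the diazo unit, C2 carries the methoxymethyl arm, and C5 carries two methyl groups. Two bonds form, C4-C5 and N9-C2, and they close the ring. C4-N1 drops to a single bond, and so does C5-C2.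

How high is the saddle point between these two sides? In which kind of energy, and counted from which starting point?

Take one convention for a start: the level is ωB97M-V/def2-TZVP//B3LYP-D3(BJ)/def2-SVP in the gas phase, the energies are given in electronic energy and a barrier is counted from the separated molecules, unless something else is named. On that footing the calculation finds a barrier of 17.2 kcal/mol at ωB97M-V/def2-TZVP//B3LYP-D3(BJ)/def2-SVP in the gas phase, in electronic energy, above the separated molecules.

Now walk through the kinds of energy one at a time, keeping the separated molecules as the zero. Zero-point energy comes next, and the saddle point has a barrier of 18.9 kcal/mol at ωB97M-V/def2-TZVP//B3LYP-D3(BJ)/def2-SVP in the gas phase, in electronic energy with zero-point energy, above the separated molecules. Enthalpy is the following kind, with a barrier of 17.9 kcal/mol at ωB97M-V/def2-TZVP//B3LYP-D3(BJ)/def2-SVP in the gas phase, in enthalpy, above the separated molecules.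

The free energy of activation is the free-energy difference between the transition state and the starting point of the count, and it is the quantity that enters a rate expression. The harmonic treatment comes to a barrier of 32.7 kcal/mol at ωB97M-V/def2-TZVP//B3LYP-D3(BJ)/def2-SVP in the gas phase, in free energy (harmonic, 1 atm), above the separated molecules. The treatment of the low modes is a further choice, and the one after Grimme brings a barrier of 32.8 kcal/mol at ωB97M-V/def2-TZVP//B3LYP-D3(BJ)/def2-SVP in the gas phase, in free energy (low modes after Grimme, 1 atm), above the separated molecules. The standard state is one more choice. With the standard state changed, the harmonic value is a barrier of 30.8 kcal/mol at ωB97M-V/def2-TZVP//B3LYP-D3(BJ)/def2-SVP in the gas phase, in free energy (harmonic, 1 M), above the separated molecules. The corresponding value with the Grimme treatment is a barrier of 30.9 kcal/mol at ωB97M-V/def2-TZVP//B3LYP-D3(BJ)/def2-SVP in the gas phase, in free energy (low modes after Grimme, 1 M), above the separated molecules.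

All of these count from the separated molecules. The two partners also form a complex, the minimum at the reactant end of the path, and that minimum is a starting point of its own. What does the saddle point carry from there?

From that complex the calculation arrives at a barrier of 20.3 kcal/mol at ωB97M-V/def2-TZVP//B3LYP-D3(BJ)/def2-SVP in the gas phase, in electronic energy, above the complex of the two partners. Zero-point energy included, the count comes to a barrier of 21.3 kcal/mol at ωB97M-V/def2-TZVP//B3LYP-D3(BJ)/def2-SVP in the gas phase, in electronic energy with zero-point energy, above the complex of the two partners. The enthalpy entry is a barrier of 19.7 kcal/mol at ωB97M-V/def2-TZVP//B3LYP-D3(BJ)/def2-SVP in the gas phase, in enthalpy, above the complex of the two partners. The harmonic free energy gives a barrier of 25.8 kcal/mol at ωB97M-V/def2-TZVP//B3LYP-D3(BJ)/def2-SVP in the gas phase, in free energy (harmonic, 1 atm), above the complex of the two partners. With the low modes after Grimme, the complex serves as zero for a barrier of 23.9 kcal/mol at ωB97M-V/def2-TZVP//B3LYP-D3(BJ)/def2-SVP in the gas phase, in free energy (low modes after Grimme, 1 atm), above the complex of the two partners.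

Where does the step lead? The ring closes to `COC[C@H]1N=N[C@H](C)C1(C)C`.

The path shows a -27.6 kcal/mol reaction energy at B3LYP-D3(BJ)/def2-SVP in the gas phase, in electronic energy, between the minima at the two ends of the path.

The step shows a -36.0 kcal/mol reaction energy at ωB97M-V/def2-TZVP//B3LYP-D3(BJ)/def2-SVP in the gas phase, in electronic energy, between the minima at the two ends of the path.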